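Both molecules, `CC(=O)N(C)[C:8]1=[CH:5][C:2](=[O:10])[C:3](=[O:4])[O:9]1` and `C[Si](C)(C)[C:8]1=[CH:5][C:2](=[O:10])[C:3](=[O:4])[O:9]1`, are drawn as the same five-membered ring of C8, C5, C2, C3 and O9. C2 and C3 stand side by side and each bears a carbonyl oxygen, O10 on C2 and O4 on C3, while C8 and C5 share the ring's double bond. The ring oxygen O9 links C3 to C8. Across the pair one group changes, the one on C8: an acetyl(methyl)amino group in one member, a trimethylsilyl group in the other. The step, drawn for the acetyl(methyl)amino member as `CC(=O)N(C)[C:8]1=[CH:5][C:2](=[O:10])[C:3](=[O:4])[O:9]1>>CC(=O)N(C)[C:8]([CH:5]=[C:2]=[O:10])=[O:9].[C-:3]#[O+:4]`, breaks O9-C3 and C3-C2 and releases C3 with O4 as carbon monoxide. The varied group sits on an atom that changes its bonds: O9-C8 rises to a double bond and C5-C8 drops to a single bond, while elsewhere C5-C2 rises to a double bond and C3-O4 to a triple bond.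

From these structures the forecaster reasoned that C8 would acquire a carbonyl-like and partially positive character as O9 parted from C3. The nitrogen lone pair of the acetyl(methyl)amino group should feed electron density toward that carbon, though the acetyl part would mute it. That donation was expected to lower the energy of the loosened ring more than that of the closed ring. Silicon bound directly to C8 was thought to do little for charge on that carbon. The forecaster concluded that the acetyl(methyl)amino member would have the lower barrier, by a moderate margin.

Energies are given in electronic energy at ωB97M-V/def2-TZVP//B3LYP-D3(BJ)/def2-SVP in the gas phase, unless something else is named, and a barrier is counted from the reactant at its lowest located minimum. On the direction of the effect, the blind forecast that the acetyl(methyl)amino member would have the lower barrier holds: the barrier in electronic energy above the reactant at its lowest located minimum at ωB97M-V/def2-TZVP//B3LYP-D3(BJ)/def2-SVP in the gas phase for the acetyl(methyl)amino member, 22.9 kcal/mol, is lower than that for the trimethylsilyl member, 31.2 kcal/mol. The blind forecast of 3.0 kcal/mol for the gap by which the acetyl(methyl)amino member would lie below the other, both barriers taken in electronic energy above the reactant at its lowest located minimum at ωB97M-V/def2-TZVP//B3LYP-D3(BJ)/def2-SVP in the gas phase, came out 5.3 kcal/mol too small. In the calculation, the barrier in electronic energy above the reactant at its lowest located minimum at ωB97M-V/def2-TZVP//B3LYP-D3(BJ)/def2-SVP in the gas phase of the trimethylsilyl member lies 8.3 kcal/mol above that of the acetyl(methyl)amino member. At the level of the geometries themselves, the barrier in electronic energy above the reactant at its lowest located minimum at B3LYP-D3(BJ)/def2-SVP in the gas phase for the trimethylsilyl member, 29.7 kcal/mol, is higher than that for the acetyl(methyl)amino member, 23.6 kcal/mol.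

The transition states come next. By bond order is meant the Wiberg bond order in the IAO basis, by charge the IAO charge, at B3LYP-D3(BJ)/def2-SVP. The varied group stands on C8. The bond to ask about next is O9-C3, which joins C3 to the ring atom beside the varied carbon. Then comes C3-C2, the other bond that breaks. The two members are about the same in the share of its change in bond order that O9-C3 has made, the share of its change in bond order that C3-C2 has made and the charge on C2, all at the transition state. At the transition state of the acetyl(methyl)amino member, O9-C3 is further along than C3-C2. Along the path of the step, the transition state is late in both members. At the end of the step, with carbon monoxide released, the reaction energy in electronic energy between the separate, relaxed molecules of the two sides at ωB97M-V/def2-TZVP//B3LYP-D3(BJ)/def2-SVP in the gas phase for the acetyl(methyl)amino member, 8.3 kcal/mol, is lower than that for the trimethylsilyl member, 18.0 kcal/mol.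

On the atom beside C8, the charge on O9 at the transition state of the acetyl(methyl)amino member, -0.46 e, is more negative than that at the transition state of the trimethylsilyl member, -0.40 e. Does the charge on O9 at the transition state go along with the barrier here?

In this pair the lower barrier in electronic energy above the reactant at its lowest located minimum at ωB97M-V/def2-TZVP//B3LYP-D3(BJ)/def2-SVP in the gas phase goes with the more negative charge on O9 at the transition state.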